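How do these two ketenes end up in one ring, and which bonds should I watch along the way?

Good question, and the place to start is the drawing itself, so here is the step with its reacting atoms labelled: `CO[CH:5]=[C:1]=O.CC(C)[CH:3]=[C:7]=O>>CO[C@@H:5]1[C:1](=O)[C@H:3](C(C)C)[C:7]1=O`

Take the left partner. C5 carries a hydrogen and a methoxy group, and it is double-bonded to C1, which in turn is double-bonded to an oxygen atom. The right partner is built the same way: C3 carries a hydrogen and an isopropyl group, and it is double-bonded to C7, which is double-bonded to its own oxygen atom. So each partner brings one carbon with a substituent and one carbon with an oxygen.

Now read the right-hand side. The molecule there has a ring of four carbon atoms, with two ketone groups across the ring from each other. Walk round it from the carbon with the methoxy group: C5 is joined to C1, C1 to C3, C3 to C7, and C7 back to C5. The two carbonyl carbons, C1 and C7, therefore alternate with the two substituted carbons, C5 and C3.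

Compare the two sides and the bookkeeping is plain. Two bonds form. C5-C7 is a new bond and C1-C3 is a new bond, each joining a substituted carbon of one partner to the oxygen-bearing carbon of the other. C5-C1 drops to a single bond, and C3-C7 drops to a single bond.

The step drawn here, read from left to right, is a [2+2] cycloaddition of two ketenes to a cyclobutane-1,3-dione.

That leaves some things open. Where on the path does the transition state lie? How high is it? And do the two new bonds change together or one after the other?

Two conventions come in here. Barriers are counted from the complex of the two partners; unless something else is named they are given in electronic energy, in the gas phase, at B3LYP-D3(BJ)/def2-SVP. Bond orders are Wiberg bond orders in the IAO basis and charges are IAO charges.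

Now keep your eye on two distances, C5-C7 and C1-C3, and on the bond order of each. 25% into the stretch of the path in which the bonds change, the electronic energy at B3LYP-D3(BJ)/def2-SVP in the gas phase stands at 13.5 kcal/mol above the complex of the two partners; C5-C7 is 1.94 Å long (bond order 0.41), C1-C3 is 2.73 Å long (0.12).

Where is the transition state on this path? The transition state comes at 25% of the stretch of the path in which the bonds change. Judged by how far the bond changes have come, the transition state is early.

And its height? The climb comes out as a barrier in electronic energy above the complex of the two partners at B3LYP-D3(BJ)/def2-SVP in the gas phase that comes to 13.5 kcal/mol; beside it stands a barrier in electronic energy above the complex of the two partners at ωB97M-V/def2-TZVP//B3LYP-D3(BJ)/def2-SVP in the gas phase that comes to 16.7 kcal/mol.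

Next, move on past the transition state and read the same two distances and their bond orders again. 98% into the stretch of the path in which the bonds change, the electronic energy at B3LYP-D3(BJ)/def2-SVP in the gas phase stands at 14.1 kcal/mol below the complex of the two partners; C5-C7 is 1.55 Å long (bond order 0.89), C1-C3 is 1.67 Å long (0.84). At 98% of that stretch the path is not yet at its end: the energy there lies 19.1 kcal/mol above the minimum at the product end of the path. The calculation gives a reaction energy in electronic energy between the minima at the two ends of the path at B3LYP-D3(BJ)/def2-SVP in the gas phase that comes to -33.2 kcal/mol.

Where along the path does each new bond reach the midpoint of its change? C5-C7 reaches half of its change at 27% of the stretch of the path in which the bonds change, and C1-C3 reaches half of its change at 59% of that stretch.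

Which of the two has come further at the transition state? C5-C7 is further along than C1-C3 at the transition state.

Do they change together or one after the other? Along the path C5-C7 changes before C1-C3.

How many stages does the path have? The path has a single stage.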